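What happens, bond by bond, in the step `C[C:10]#[N+:6][CH-:3][C:1](C#N)=[C:8](C)[CH3:9]>>C/[CH:10]=[N:6]/[CH:3]=[C:1](/C#N)[C:8](C)=[CH2:9]`? H9-C10 has to form and H9-C9 has to break. C9 is the carbon of one of the two methyl groups on C8, and C10 is the nitrile carbon, which carries a methyl group of its own. C1 carries the cyano group, C3 carries one hydrogen, and the drawing puts a formal positive charge on N6 and a formal negative charge on C3. The product drawing has neither charge. In the same step C9-C8 rises to a double bond, C1-C3 rises to a double bond, C8-C1 drops to a single bond, and N6-C10 drops from a triple to a double bond.

As drawn, from left to right, this step is a [1,6] shift of hydrogen from a methyl group, cis to the dipole on the far carbon of the vinyl group, to the nitrile carbon of a C-vinyl nitrile ylide, giving a 2-azatriene.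

Bond orders are Wiberg bond orders in the IAO basis and charges are IAO charges, at B3LYP-D3(BJ)/def2-SVP. Which of the two bonds to H9 has come further at the saddle point, where does that point lie between reactant and product, and what charge does H9 carry on the way?

The path starts with H9-C9 measuring 1.11 Å at the reactant end of the path and ends with H9-C10 measuring 1.11 Å at the product end of the path. The optimised saddle point has 1.44 Å for H9-C10 and 1.30 Å for H9-C9 at the transition state. Its bond orders are a bond order of 0.39 for H9-C10 and a bond order of 0.54 for H9-C9. H9-C10 has made 42% of its change in bond order, and H9-C9 has made 43% of its change in bond order. H9-C9 and H9-C10 are about equally far along at the transition state. This is a central transition state, and along the path the bonds change in one stage. Along the carbon chain the saddle point shows a bond order of 1.26 for C9-C8 at the transition state, a bond order of 1.24 for C1-C3 and a bond order of 1.42 for C8-C1. For H9 itself the reactant end has 0.14 e on H9 at the reactant end of the path, and the saddle point has 0.13 e on H9 at the transition state.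

What motion carries it across? The saddle point has a single imaginary frequency of 1073i cm-1, and H9-C10 makes up 53% of the stretching of the two forming and breaking bonds in the imaginary mode.

How high is the climb? Energies are given in electronic energy at ωB97M-V/def2-TZVP//B3LYP-D3(BJ)/def2-SVP in the gas phase and a barrier is counted from the reactant at its lowest located minimum, unless something else is named. The calculation gives a 14.0 kcal/mol barrier in electronic energy above the reactant at its lowest located minimum at ωB97M-V/def2-TZVP//B3LYP-D3(BJ)/def2-SVP in the gas phase. The step closes with a reaction energy that comes to -26.0 kcal/mol in electronic energy between the reactant and the product, each at its lowest located minimum at ωB97M-V/def2-TZVP//B3LYP-D3(BJ)/def2-SVP in the gas phase.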